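`c1ccc(O[C:7]([CH:8]=[C:4]=[O:5])=[O:6])cc1.C[CH:1]=[O:10]>>C[C@@H:1]1[O:6][C:7](Oc2ccccc2)=[CH:8][C:4](=[O:5])[O:10]1`

`COC(=O)C[C:7](=[O:6])[CH:8]=[C:4]=[O:5].C[CH:1]=[O:10]>>COC(=O)C[C:7]1=[CH:8][C:4](=[O:5])[O:10][C@H:1](C)[O:6]1`

One class holds both reactions shown: taken from left to right as drawn, either one is a [4+2] cycloaddition of an alpha-oxoketene with a carbonyl compound to a 1,3-dioxin-4-one.

The phenoxy member and the (methoxycarbonyl)methyl member start from the same aldehyde, with a methyl group on C1 and O10 as its carbonyl oxygen, and both use the same reacting chain in the ketene partner: O6 double-bonded to C7, then C8, then C4 carrying O5. So each left-hand side holds two separate molecules, the ketene partner and the aldehyde. Each right-hand side is one molecule with a six-membered ring. The ring runs C1, O6, C7, C8, C4, O10 and back to C1.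

Two bonds form in both reactions: O6-C1 joins the ketene partner's oxygen to the aldehyde carbon, and C4-O10 joins the ketene carbon to the aldehyde oxygen. No pair of atoms joined on the left-hand side is parted on the right-hand side. Three double bonds are gone: O6-C7, C8-C4 and C1-O10 each drop to a single bond. C7-C8 rises to a double bond.

The one changed group stands on C7, an atom whose bonds change. In the phenoxy member it is the phenoxy group, attached through its oxygen. In the (methoxycarbonyl)methyl member it is the (methoxycarbonyl)methyl group, attached through its methylene carbon, with the ester group one atom beyond that carbon. On the left-hand side this group is on the carbonyl carbon of the chain; on the right-hand side it is on the ring carbon C7, between O6 and C8.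

A difference of 1.0 kcal/mol or less is too close to call; above that, the lower reaction energy is the more negative or less positive one; both reaction energies are defined alike: the difference between the separate, relaxed molecules of the two sides, with the left-hand side subtracted; at neither level is a structure relaxed again: reactants and products stand as optimised at B3LYP-D3(BJ)/def2-SVP; neither the kind of energy nor the medium changes: each number is an electronic reaction energy in the gas phase.

At M06-2X/def2-TZVP the phenoxy member shows a reaction energy of -22.8 kcal/mol, the (methoxycarbonyl)methyl member one of -34.9 kcal/mol; the (methoxycarbonyl)methyl member's reaction energy is the lower of the two, by 12.1 kcal/mol.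

At ωB97M-V/def2-TZVP the reaction energy of the phenoxy member is -21.1 kcal/mol and that of the (methoxycarbonyl)methyl member -32.9 kcal/mol: a difference of 11.8 kcal/mol, and the (methoxycarbonyl)methyl member lies lower.

Run the (methoxycarbonyl)methyl member's reaction forwards and the phenoxy member's backwards, on paper: the energy of that exchange is the (methoxycarbonyl)methyl member's reaction energy less the phenoxy member's.

From M06-2X/def2-TZVP to ωB97M-V/def2-TZVP, +1.7 kcal/mol is the shift of the phenoxy member's reaction energy and +2.0 kcal/mol that of the (methoxycarbonyl)methyl member's; that takes the difference from -12.1 kcal/mol to -11.8 kcal/mol: a change of 0.3 kcal/mol.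

The count for this class covers 824 pairs built from 468 reactions: the median shift of a reaction energy is 1.9 kcal/mol in size, the median change of a difference 0.3 kcal/mol; eight in ten differences change by 0.5 kcal/mol or less; 567 pairs can be ranked at M06-2X/def2-TZVP, and at ωB97M-V/def2-TZVP the ranking is unchanged in 527, reversed in none and lost, as too close, in 40; that count includes this pair.

In the case of one more pair from this class, the difference at ωB97M-V/def2-TZVP can be put equal to the one at M06-2X/def2-TZVP, a rule that is off by 0.5 kcal/mol or less eight times out of ten; the lower member stays the lower in 527 of 567 pairs that can be ranked; single reaction energies are shifted at least twice as much, 1.9 kcal/mol against 0.3 kcal/mol in the median; what is measured is the change of level, not the error of either level.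

This pair: a change of 0.3 kcal/mol in the difference, within the 0.5 kcal/mol that covers eight pairs in ten; at M06-2X/def2-TZVP as at ωB97M-V/def2-TZVP, the lower reaction energy belongs to the (methoxycarbonyl)methyl member.

How often such an estimate holds was counted on some computed cases of the class; for further cases it may hold less often.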